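The heterocycle of the reactant is a five-membered ring with an aryl group on one of its carbons and an exocyclic carbonyl oxygen on the other, and the benzene ring of that aryl group carries a methyl ester group meta to the heterocycle: `COC(=O)c1cccc(-[c:4]2[n:3][s:8][c:2](=O)[o:6]2)c1>>COC(=O)c1cccc([C:4]#[N+:3][S-:8])c1.O=[C:2]=[O:6]`. As drawn, from left to right, this step is a loss of carbon dioxide from a 1,3,4-oxathiazol-2-one to a nitrile sulfide. Going round the heterocycle, C4 is bonded to N3, N3 to S8, S8 to C2, C2 to O6, and O6 back to C4. C4 is the ring carbon that holds the aryl group, so the substituted benzene ring stands directly on a reacting atom. The ester group stands on a separate benzene carbon and touches no reacting atom. C2 is the carbonyl carbon of the heterocycle: it bears the exocyclic oxygen and is bonded to two heteroatoms, S8 and O6. N3, S8 and O6 carry no substituent, and no hydrogen atom stands on any atom of the heterocycle. Two bonds break in this step, C4-O6 and S8-C2, and both are bonds of the heterocycle, which therefore comes apart into two fragments. One fragment holds C2, O6 and the exocyclic oxygen; the other holds C4, N3 and S8 with the aryl group. C2-O6 rises to a double bond, so C2 now bears two double bonds to oxygen. C4-N3 rises to a triple bond. N3 and S8 remain bonded in an open chain that ends at S8, with a formal positive charge on N3 and a formal negative charge on S8. The aryl group stays on C4, and no new ring forms. Geometries from B3LYP-D3(BJ)/def2-SVP; on them electronic energies in the gas phase, barriers from the reactant at its lowest located minimum. Between B3LYP-D3(BJ)/def2-SVP and B3LYP-D3(BJ)/def2-TZVP this step's barrier moves by -0.6 kcal/mol: from 34.3 kcal/mol to 33.7 kcal/mol. Of its class 97 steps are computed alike: for them that move has a median of -0.6 kcal/mol, and eight of ten lie between -0.8 kcal/mol and -0.3 kcal/mol: this step lies inside that span. In eight of ten or more of these steps the class's median, added to the barrier at B3LYP-D3(BJ)/def2-SVP, gave the barrier at B3LYP-D3(BJ)/def2-TZVP to within 0.3 kcal/mol: on a next step of the class computed alike allow for that much. For this step the sum is 33.7 kcal/mol and the barrier at B3LYP-D3(BJ)/def2-TZVP 33.7 kcal/mol: 0.0 kcal/mol apart, within the allowance. With the geometries unchanged, a better level, ωB97M-V/def2-TZVP, gives this step a barrier of 42.0 kcal/mol.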